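Student: In this step, what sits at the reacting atoms, and which bonds are new on the product side?

Tutor: Start with the drawing, where the groups at the reacting atoms can be read directly: `C[C:2][O:9]C.C[SiH:8](C)C1CC1>>C[C@H:2]([O:9]C)[Si:8](C)(C)C1CC1`. As drawn, from left to right, this step is an insertion of a singlet carbene into the Si-H bond of a hydrosilane. On the left stand two molecules. The carbene `C[C:2][O:9]C` has its reacting carbon at C2, where a methyl group and a methoxy group sit, with O9 as the oxygen of the methoxy group. This carbon is drawn with two neighbours and with no hydrogen on it. The hydrosilane `C[SiH:8](C)C1CC1` has its reacting silicon at Si8, which bears H8, two methyl groups and a cyclopropyl group. On the right stands one molecule, `C[O:9][C@@H:2](C)[Si:8](C)(C)C1CC1`. Two bonds are new on this side and one is gone. C2-Si8 forms, joining the carbene carbon directly to silicon. C2-H8 forms, placing H8 on carbon. Si8-H8 breaks, taking H8 away from silicon. Both new bonds meet at C2, which has four neighbours on the product side, all of them different, and the drawing marks its configuration as one of two mirror-image forms. The methoxy group and the cyclopropyl group now stand on neighbouring atoms, C2 and Si8.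

In this class two molecules become one; energies, geometries and harmonic frequencies alike come from B3LYP-D3(BJ)/def2-SVP, gas phase; each reaction energy is the difference between the separate, relaxed molecules of the two sides: what the product side has, less what the reactant side has. This step's reaction energy is -75.7 kcal/mol in electronic energy and -70.8 kcal/mol with zero-point energy: a correction of +4.9 kcal/mol. Zero-point energy is what vibrations hold even at absolute zero; where two molecules join, part of their translation and rotation turns into new vibrations, which add to the product side's zero-point energy. Class aside, over 22,029 computed steps in which two molecules become one, none larger than 28 non-hydrogen atoms, +4.5 kcal/mol is the median correction, and from +3.4 kcal/mol to +5.6 kcal/mol lie four in five; without a class to go by, the estimate is the electronic reaction energy plus 4.5 kcal/mol, give or take 1.1 kcal/mol. That margin comes from the classes counted, most of them cycloadditions, and holds less often outside them. In this one class 39 steps are counted: median correction +5.0 kcal/mol, four fifths of them between +4.4 kcal/mol and +5.6 kcal/mol; the step told here stands inside that range. With the class known, add 5.0 kcal/mol to a further step's electronic reaction energy to get the one with zero-point energy, with a margin of 0.6 kcal/mol, as far as that range reaches from the median; the two margins come from how far the corrections scatter; the error of the level itself is in neither. The coarser rule, worked on this step, gives -71.2 kcal/mol where the calculation has -70.8 kcal/mol: 0.4 kcal/mol apart, inside the coarser rule's margin of 1.1 kcal/mol. By the class's rule the estimate is -75.7 kcal/mol plus 5.0 kcal/mol, or -70.7 kcal/mol: a gap of 0.1 kcal/mol to the computed -70.8 kcal/mol, inside that rule's margin of 0.6 kcal/mol; on this step the class's rule is the closer of the two.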